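`COc1ccc(/[CH:6]=[S+:9]/[O-:7])cc1.FC(F)(F)[C:5]#[CH:4]>>COc1ccc([C@@H:6]2[S:9][O:7][C:5](C(F)(F)F)=[CH:4]2)cc1`

`CC(C)/[CH:6]=[S+:9]/[O-:7].FC(F)(F)[C:5]#[CH:4]>>CC(C)[C@H:6]1[S:9][O:7][C:5](C(F)(F)F)=[CH:4]1`

The two reactions shown share their class: either one, taken from left to right as drawn, is a 1,3-dipolar cycloaddition of a sulfine (a thiocarbonyl oxide) to an alkyne.

The 4-methoxyphenyl member and the isopropyl member start from the same alkyne, a terminal one: C4 carries a hydrogen and C5 carries a trifluoromethyl group. They also share the same three-atom unit in the sulfine: C6 is double-bonded to S9, S9 is bonded to O7, and the drawing puts a formal plus charge on S9 and a formal minus charge on O7. The left-hand side of each reaction has two separate molecules, the sulfine and the alkyne. The right-hand side has one molecule, built around a five-membered ring that runs C6, S9, O7, C5, C4 and back to C6. Two new bonds close that ring: C6-C4 forms, and O7-C5 forms. C6-S9 drops to a single bond. C4-C5 is a triple bond on the left and a double bond in the ring. The formal charges on S9 and O7 are gone from the right-hand side.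

The one group that changes from member to member sits on C6, an atom whose bonds change, on both sides of the reaction. In the 4-methoxyphenyl member, a benzene ring is joined to C6 through one of its carbons, and the methoxy group stands opposite that carbon, further off. In the isopropyl member, the group is joined to C6 through its central carbon. On the right-hand side, C6 is a ring carbon bonded to S9 and C4, and it still carries the group.

A difference of 1.0 kcal/mol or less is too close to call; above that, the lower reaction energy is the more negative or less positive one; the reaction energies compared are electronic ones, from the single level B3LYP-D3(BJ)/def2-SVP; for both members the reaction energy is taken between the separate, relaxed molecules of the two sides, right-hand side less left-hand side; in the solvent model no structure is relaxed again: reactants and products stand as optimised in the gas phase.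

The reaction energies in the gas phase are -64.9 kcal/mol (the 4-methoxyphenyl member) and -70.5 kcal/mol (the isopropyl member): a difference of 5.6 kcal/mol, and the isopropyl member lies lower.

In a conductor-like polarizable continuum model of acetonitrile, -60.2 kcal/mol is computed as the reaction energy of the 4-methoxyphenyl member, -65.9 kcal/mol as that of the isopropyl member, so that the isopropyl member lies 5.7 kcal/mol lower.

The difference, the isopropyl member's reaction energy less the 4-methoxyphenyl member's, is what a formal exchange would cost or give: the isopropyl member's reaction forwards together with the 4-methoxyphenyl member's backwards.

As the medium changes, the 4-methoxyphenyl member's reaction energy shifts by +4.7 kcal/mol, the isopropyl member's by +4.6 kcal/mol; with its sign, the difference is -5.6 kcal/mol before and -5.7 kcal/mol after the change, 0.1 kcal/mol apart.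

For 566 pairs from 461 reactions of the class, the median shift of a reaction energy is 4.7 kcal/mol in size, the median change of a difference 0.5 kcal/mol; eight in ten differences change by 1.0 kcal/mol or less; for the 435 pairs that can be ranked in the gas phase, the ranking in the conductor-like model of acetonitrile is the same in 411, reversed in 1 and too close to call in 23; that count includes this pair.

If a further pair from the class is to be judged, the difference in the gas phase serves as the estimate in the conductor-like model of acetonitrile, to within 1.0 kcal/mol eight times out of ten; in 411 of the 435 ranked pairs the lower member stays the same; for a single reaction energy the median shift is 4.7 kcal/mol, two times the difference's 0.5 kcal/mol or more; whether the continuum model is right in itself, these counts do not say.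

This pair: a change of 0.1 kcal/mol in the difference, within the 1.0 kcal/mol that covers eight pairs in ten; the isopropyl member stays the lower member, in the gas phase and in the conductor-like model of acetonitrile.

How often such an estimate holds was counted on some computed cases of the class; for further cases it may hold less often.

A basis as small as def2-SVP describes oxidised sulfur poorly. On the same geometries the more reliable ωB97M-V/def2-TZVP gives gas-phase reaction energies of -55.6 kcal/mol for the 4-methoxyphenyl member and -57.6 kcal/mol for the isopropyl member.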